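`CC[C@@:2]1(c2ccc(Cl)cc2)[CH2:3][C:7](=O)[O:5]1`

The ring carbon C2 of this lactone carries an ethyl group and a para-chlorophenyl group, and its other two bonds go to the ring oxygen O5 and to the methylene carbon C3. Four different groups stand on C2, so it is a stereocentre. C3 carries two hydrogens, and next to it stands the carbonyl carbon C7, which holds one oxygen by a double bond and closes the ring through O5. That makes a ring of four atoms, three carbons and one oxygen, with the ester link built into it.

The step as drawn is `CC[C@@:2]1(c2ccc(Cl)cc2)[CH2:3][C:7](=O)[O:5]1>>CC[C:2](c1ccc(Cl)cc1)=[CH2:3].O=[C:7]=[O:5]`. Read across the arrow and the ring comes apart into two molecules. One is the alkene `C=C(CC)c1ccc(Cl)cc1`, the other is carbon dioxide, `O=C=O`. Every atom of `CC[C@@]1(c2ccc(Cl)cc2)CC(=O)O1` ends up in one of these two products, so nothing has to come in from outside.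

C3-C7 breaks, which parts the methylene carbon from the carbonyl carbon. C2-O5 breaks, which parts the ring oxygen from the carbon bearing the ethyl and chlorophenyl groups. C3-C2 rises to a double bond, giving the alkene a methylene end at C3, and C2 keeps its ethyl and chlorophenyl groups. O5-C7 rises to a double bond, and C7 leaves with both of its oxygens doubly bonded to it. Two bonds break, none forms, and the two ring bonds that remain each become double bonds, all in the same step. The stereocentre at C2 is gone in the alkene, whose C2 bears three groups. How high is the barrier to splitting this ring?

Each number in a solvent rests on single points at the gas-phase geometries, in electronic energy at B3LYP-D3(BJ)/def2-SVP, and is set against the gas phase; the barrier is counted from the minimum at the reactant end of the path; up to 0.5 kcal/mol counts as about the same. The calculation finds a barrier of 27.7 kcal/mol in the gas phase for this ring splitting. In the conductor-like model acetonitrile lowers the barrier by 6.0 kcal/mol and toluene lowers it by 3.1 kcal/mol. In SMD acetonitrile lowers the barrier by 5.0 kcal/mol and toluene lowers it by 2.4 kcal/mol. Between the conductor-like model and SMD the barrier differs most for acetonitrile: by 1.0 kcal/mol, SMD's being the higher. Charges are IAO charges. The labelled atoms are C2 with its ethyl and chlorophenyl groups, the methylene carbon C3, the carbonyl carbon C7 and the ring oxygen O5, and at them C3-C7 and C2-O5 break and C3-C2 and O5-C7 rise to double bonds. At the transition state the labelled atoms bear 0.24 e more charge, signs aside, than at the reactant end of the path. Of every 100 steps computed alike whose labelled atoms bear over 0.10 e more charge, signs aside, at the transition state, acetonitrile in the conductor-like model lowers the barrier in 64, leaves it about the same in 20 and raises it in 16: this step is one of the 64 with the lower barrier; in SMD acetonitrile lowers this step's barrier. On the same geometries the more reliable ωB97M-V/def2-TZVP gives this step a gas-phase barrier of 35.2 kcal/mol.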